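How high is the barrier of this step? Before you answer, take a good look at the drawing.

`Cc1cc2c(cc1C)[C:5](=[O:3])CS[C@H]2C(=O)Nc1cccnc1.[RuH2:1]<-1<-2(<-[P](C)(CC[NH:4]2CC[P]1(C)C)C)<-[C-]#[O+]>>Cc1cc2c(cc1C)[C@@H:5]([O-:3])CS[C@H]2C(=O)Nc1cccnc1.[RuH+:1]<-1<-2(<-[P](C)(CC[NH:4]2CC[P]1(C)C)C)<-[C-]#[O+]`

What happens here is the shift of a hydride from a pincer complex of ruthenium to a carbonyl group, as far as the ion pair. An arrow in the drawing is a bond whose two electrons come from the ligand. The neural network potential OrbMol v2 yielded the energies and coordinates.

What sits on the metal? In the starting complex Ru1 holds carbon monoxide and an amine pincer with two dimethylphosphino arms. Ru1 also holds two hydrogens, H1 and one without a label, and the central nitrogen N4 carries H4. The carbon monoxide and the unnamed hydrogen stay on Ru1 in both drawings.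

What is the partner? It is a ketone, with O3 on C5 in a six-membered ring that holds a sulfur atom. That ring is fused to a benzene ring with two methyl groups, and the ring carbon between sulfur and the benzene ring carries an amide whose nitrogen bears a pyridine ring.

Which atoms move? In the drawing C5-H1 forms, and Ru1-H1 breaks. In the second drawing O3 carries a negative charge and Ru1 a positive one, and C5 is a stereocentre.

Now, what does the drawing leave open? Do the partners meet before H1 moves? Does H4 stay on N4 once O3 is charged? Does H1 part from Ru1 for good? Take the three points in order.

The two molecules make up one complex at the start.

Where does H1 sit at the transition state? At the transition state C5-H1 measures 1.68 Å, and at the transition state Ru1-H1 comes to 1.77 Å. The angle Ru1-H1-C5 measures 148° in the transition state. What about the carbonyl group and the pincer nitrogen? At the transition state O3-C5 stands at 1.25 Å, and at the transition state Ru1-N4 measures 2.18 Å. And H4? N4-H4 comes to 1.03 Å in the transition structure, and O3···H4 measures 1.74 Å at the saddle point. At the transition state the angle N4-H4-O3 comes to 165°.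

And in the second minimum? At the end H4 is still on N4 and holds O3, and the two ions lie together as a pair. At the end H1 still bridges to Ru1, although the drawing gives no bond. No bond lengths are given for the start and the end, as too few were checked.

What of the energies? OrbMol v2 approximates ωB97M-V/def2-TZVPD; a small network taught at this level on similar steps corrected its electronic energies. Zero-point energy is missing from the electronic energies, and a hydrogen moves in this step. Numbers mean gas-phase electronic energy, measured from the first minimum. Now the answer to the opening question: the step has an activation barrier of 4.4 kcal/mol. Only one starting arrangement and conformer of the partners was followed. The end lies at -0.8 kcal/mol against the start, which counts as level.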